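Read as drawn, `F[C:6]F.CCO[C:8]1=[CH:9]C(=O)CCC1>>CCO[C@:8]12CCCC(=O)[C@H:9]1[C:6]2(F)F` has two fluorine atoms on C6, an ethoxy group on C8, one hydrogen on C9 and a ketone carbonyl next to C9. As drawn, from left to right, this step is an addition of a singlet carbene to an alkene (cyclopropanation). The left side holds two molecules. One is difluorocarbene, whose carbon has two bonds and no hydrogen. The other is a six-membered carbon ring that contains the ketone carbonyl and one carbon-carbon double bond and carries the ethoxy group. In that ring the double bond runs between C8 and C9, and a single bond separates C9 from the carbonyl carbon; the double bond and the carbonyl are conjugated as drawn. The right side holds one molecule, a fused bicycle in which a three-membered ring shares an edge with the six-membered ring. Two bonds form, C6-C8 and C6-C9, and no bond breaks. C8-C9 drops to a single bond and becomes the shared edge. C6 has four bonds on the right side, two of them new. The product holds no carbon-carbon double bond. It is drawn with a defined configuration at C8 and at C9. In this class two molecules become one; a single level serves throughout, B3LYP-D3(BJ)/def2-SVP in the gas phase, for geometries and harmonic frequencies too; for both reaction energies the reactant side's energy is taken off the product side's: a difference between the separate, relaxed molecules of the two sides. A correction of +3.3 kcal/mol leads from this step's reaction energy of -38.8 kcal/mol in electronic energy to -35.5 kcal/mol with zero-point energy. Every vibration keeps some energy even at absolute zero, its zero-point energy; where two molecules join, part of their translation and rotation turns into new vibrations, which add to the product side's zero-point energy. Across all classes, over 22,029 computed steps in which two molecules become one (none larger than 28 non-hydrogen atoms), the middle one of the corrections is +4.5 kcal/mol; four in five stay between +3.4 kcal/mol and +5.6 kcal/mol; without a class to go by, the estimate is the electronic reaction energy plus 4.5 kcal/mol, give or take 1.1 kcal/mol. That margin comes from the classes counted, most of them cycloadditions, and holds less often outside them. Counting this class alone, 134 steps give a median correction of +4.0 kcal/mol, four in five between +3.6 kcal/mol and +4.3 kcal/mol; this step's own correction lies under that range. For a further step of the class: add 4.0 kcal/mol to its electronic reaction energy to obtain the one with zero-point energy; margin 0.4 kcal/mol, that range's farthest reach from its median; such a margin covers the correction alone and says nothing of how accurate either reaction energy is. For this step the count of molecules alone leads to -34.3 kcal/mol, the calculation to -35.5 kcal/mol: a gap of 1.2 kcal/mol, outside the count's margin of 1.1 kcal/mol. By the class's median, -38.8 kcal/mol plus 4.0 kcal/mol, the estimate for this step is -34.8 kcal/mol: a gap of 0.7 kcal/mol to the computed -35.5 kcal/mol, outside the class's margin of 0.4 kcal/mol; of the two the class's rule lands nearer.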